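`CO/[CH:6]=[CH:7]/[CH2:5][SiH3:9]>>CO[C@H:6]([CH:7]=[CH2:5])[SiH3:9]`

`c1ccc(/[CH:6]=[CH:7]/[CH2:5][SiH3:9])cc1>>c1ccc([C@H:6]([SiH3:9])[CH:7]=[CH2:5])cc1`

As drawn, from left to right, either reaction is a 1,3-silyl shift of an allylsilane.

Both reactions share one frame: a chain of three carbon atoms, C5, C7 and C6, with a silyl group attached to C5 through Si9 and a double bond drawn between C7 and C6. In both reactants, C5 is a methylene carbon, while C7 and C6 each bear one hydrogen. The two reactions differ in one group, and it sits on C6. The methoxy member carries a methoxy group there, bonded through its oxygen, and the phenyl member carries a phenyl ring, bonded through a ring carbon. In both reactions Si9-C6 forms and Si9-C5 breaks, and the silyl group ends up at the other end of the chain. C5-C7 rises to a double bond and C7-C6 drops to a single bond. The varied group therefore stands directly on an atom that gains a bond, and two bonds away from C5, the atom that gives up its bond to silicon. Each product has a terminal vinyl group made up of C7 and C5. Its C6 carries four different substituents: that vinyl group, the silyl group, one hydrogen, and either the methoxy group or the phenyl ring.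

Either member's barrier starts from the reactant at its lowest located minimum; all barriers here are electronic energies from one level, B3LYP-D3(BJ)/def2-SVP; gaps of 1.0 kcal/mol or less are left uncalled; one set of geometries, from the gas phase, serves both media.

In the gas phase one finds a barrier of 57.5 kcal/mol for the methoxy member and of 48.2 kcal/mol for the phenyl member: the two lie 9.3 kcal/mol apart, and the phenyl member has the lower barrier.

In a conductor-like polarizable continuum model of acetonitrile, the methoxy member has a barrier of 56.2 kcal/mol and the phenyl member one of 47.3 kcal/mol; the phenyl member's is the lower by 8.9 kcal/mol.

With the change of medium the methoxy member's barrier moves by -1.3 kcal/mol and the phenyl member's by -0.9 kcal/mol; the gap between the two, counted as the phenyl member's barrier less the methoxy member's, changes from -9.3 kcal/mol to -8.9 kcal/mol, by 0.4 kcal/mol.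

Taking the counted pairs of the class together, 245 pairs of 186 reactions, a single barrier moves by a median of 1.1 kcal/mol, the gap of a pair by a median of 0.3 kcal/mol, signs left aside; eight of ten gaps stay within 0.9 kcal/mol; 158 of the pairs have a gap that is called in the gas phase: in the conductor-like model of acetonitrile the order is kept in 152 of these, turned round in none and too close to call in 6; the count takes in this pair too.

When a further pair of the class is taken up, the gap in the gas phase carries over to the conductor-like model of acetonitrile as it is, within 0.9 kcal/mol in eight cases of ten; against a gap's 0.3 kcal/mol, a barrier's own median move is 1.1 kcal/mol: twice as much or more; none of these numbers says how accurate the continuum model is.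

Worked on this pair: a move of 0.4 kcal/mol, within the allowance of 0.9 kcal/mol; the phenyl member has the lower barrier in the gas phase and in the conductor-like model of acetonitrile alike: the order holds.

How often such an estimate holds was counted on some computed cases of the class; for further cases it may hold less often.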